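In `C[C@@H:2]([CH:8]=[CH2:5])[CH2:3][C:1](C(F)(F)F)=[CH2:9]>>C/[CH:2]=[CH:8]\[CH2:5][CH2:9][C:1](C(F)(F)F)=[CH2:3]`, C2 carries a methyl group and C1 carries a trifluoromethyl group. C2 is joined to C3 and to C8, and C5 is the methylene end of the alkene at C8. C9 is the methylene end of the alkene at C1, and C3 links C1 to C2. The step drawn here, read from left to right, is a Cope rearrangement. The C5-C9 bond forms and the C2-C3 bond breaks. In the same step C8-C2 and C3-C1 rise to a double bond, and C5-C8 and C1-C9 drop to a single bond. The new C8-C2 double bond is cis. At the transition state the reacting atoms form a ring of six atoms, in a boat.

The forecaster reasoned that a boat would cost energy against a chair. It expected the cis alkene to add a cost at the transition state. It thought the methyl group on C2 would weaken the C2-C3 bond and lower the barrier slightly. It expected the trifluoromethyl group on C1 to stabilize partial radical character there by a small amount. For the overall energy, trading a monosubstituted terminal alkene for a disubstituted internal one should bring stabilization. The forecaster expected the cis geometry and the lost branching at C2 to take much of that back. The forecaster concluded that the step would run mildly downhill.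

Energies are given in electronic energy at ωB97M-V/def2-TZVP//B3LYP-D3(BJ)/def2-SVP in the gas phase and a barrier is counted from the reactant at its lowest located minimum, unless something else is named. The calculation puts the saddle point at a 45.3 kcal/mol barrier at ωB97M-V/def2-TZVP//B3LYP-D3(BJ)/def2-SVP in the gas phase, in electronic energy, above the reactant at its lowest located minimum. On the height of this climb, the blind forecast of 39.0 kcal/mol for the barrier in electronic energy above the reactant at its lowest located minimum at ωB97M-V/def2-TZVP//B3LYP-D3(BJ)/def2-SVP in the gas phase turned out 6.3 kcal/mol too low.

The same saddle point carries other numbers once the kind of energy changes. Adding zero-point energy brings a 44.2 kcal/mol barrier at ωB97M-V/def2-TZVP//B3LYP-D3(BJ)/def2-SVP in the gas phase, in electronic energy with zero-point energy, above the reactant at its lowest located minimum. Enthalpy then gives a 43.7 kcal/mol barrier at ωB97M-V/def2-TZVP//B3LYP-D3(BJ)/def2-SVP in the gas phase, in enthalpy, above the reactant at its lowest located minimum. Free energy comes to a 45.3 kcal/mol barrier at ωB97M-V/def2-TZVP//B3LYP-D3(BJ)/def2-SVP in the gas phase, in free energy (harmonic, 1 atm), above the reactant at its lowest located minimum. The standard state of a free energy for a dissolved species is the reference concentration at which that species is counted. With the low modes treated separately and that reference changed, the figure is a 44.9 kcal/mol barrier at ωB97M-V/def2-TZVP//B3LYP-D3(BJ)/def2-SVP in the gas phase, in free energy (low modes after Grimme, 1 M), above the reactant at its lowest located minimum.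

The level of theory is the next thing to vary: keeping the structures of the saddle point and of the minima on both sides as B3LYP-D3(BJ)/def2-SVP gave them, the barrier in electronic energy above the reactant at its lowest located minimum in the gas phase is 38.4 kcal/mol at B3LYP-D3(BJ)/def2-SVP, 38.3 kcal/mol at B3LYP-D3(BJ)/6-31G(d), 43.6 kcal/mol at M06-2X/6-31G(d), 45.4 kcal/mol at ωB97X-D/def2-TZVP and 45.3 kcal/mol at ωB97M-V/def2-TZVP.

Solvent comes last. The barrier, counted from the reactant at its lowest located minimum, moves by 0.6 kcal/mol on the way from the gas phase into the SMD (solvation model based on density) continuum model of toluene, at B3LYP-D3(BJ)/def2-SVP, in electronic energy: the two values count as about the same. The barrier, counted from the reactant at its lowest located minimum, moves by 0.9 kcal/mol on the way from the gas phase into the SMD (solvation model based on density) continuum model of acetonitrile, at B3LYP-D3(BJ)/def2-SVP, in electronic energy: the two values count as about the same.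

The step ends at a -2.3 kcal/mol reaction energy at ωB97M-V/def2-TZVP//B3LYP-D3(BJ)/def2-SVP in the gas phase, in electronic energy, between the minima at the two ends of the path. The blind forecast of -2.0 kcal/mol for the reaction energy in electronic energy between the reactant and the product, each at its lowest located minimum at ωB97M-V/def2-TZVP//B3LYP-D3(BJ)/def2-SVP in the gas phase turned out 1.1 kcal/mol too low, which counts as a hit.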